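Two bonds have to break in `C[C:4]1=[CH:6][CH2:3][S:1](=O)(=O)[C@@H:2]1C>>C/[C:4]([CH:6]=[CH2:3])=[CH:2]\C.O=[S:1]=O`: C3-S1 and C2-S1. No pair of atoms acquires a bond that it lacked in the drawing. What has to be made lies in the carbon skeleton: C3-C6 rises to a double bond, C4-C2 rises to a double bond, and C6-C4 drops to a single bond. The step drawn here, read from left to right, is a cheletropic loss of sulfur dioxide from a 3-sulfolene to a diene.

A sceptic starts by checking the drawing itself. The reactant is a five-membered ring of one sulfur and four carbons. S1 carries two oxygens and is bonded to C2 and C3. C2 bears a methyl group and a hydrogen, C3 is a methylene, C4 bears the second methyl group, and C6 bears a hydrogen. On the left the carbon-carbon double bond joins C4 and C6. On the right the four ring carbons form an open chain running C3, C6, C4, C2, with the double bonds at C3-C6 and C4-C2, and the methyl groups remain on C4 and C2. Atom for atom the two sides balance: every carbon and hydrogen reappears in the chain, and the sulfur leaves with both its oxygens as a separate molecule.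

That much the drawing settles, and it shows only the two ends of the path. Four things remain to be established. Does the path run in one stage or in several? Where does the transition state lie? How high is it? And do the two carbon-sulfur bonds change together or one after the other?

Any figure needs its terms stated. Unless something else is named, an energy here is an electronic energy at B3LYP-D3(BJ)/def2-SVP in the gas phase, and a barrier is counted from the minimum at the reactant end of the path. Charges are IAO charges and bond orders are Wiberg bond orders in the IAO basis.

Take the two bonds to sulfur at a point on the climb: at 25% of the stretch of the path in which the bonds change the electronic energy at B3LYP-D3(BJ)/def2-SVP in the gas phase is 13.5 kcal/mol above the minimum at the reactant end of the path, with C3-S1 at 2.11 Å (bond order 0.56), C2-S1 at 1.97 Å (0.62).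

The next thing to pin down is the position of the top. The transition state comes at 49% of the stretch of the path in which the bonds change. And its height? The calculation gives a 19.8 kcal/mol barrier in electronic energy above the minimum at the reactant end of the path at B3LYP-D3(BJ)/def2-SVP in the gas phase. Beside it stands a 33.4 kcal/mol barrier in electronic energy above the minimum at the reactant end of the path at ωB97M-V/def2-TZVP//B3LYP-D3(BJ)/def2-SVP in the gas phase.

A height alone says nothing about the atoms, and the two bonds to sulfur have to be inspected at the top as well. In the molecule there, at 49% of the stretch of the path in which the bonds change the electronic energy at B3LYP-D3(BJ)/def2-SVP in the gas phase is 19.8 kcal/mol above the minimum at the reactant end of the path, with C3-S1 at 2.42 Å (bond order 0.29), C2-S1 at 2.17 Å (0.42). How is that position to be classed? Judged by how far the bond changes have come, the transition state is central. Is there any intermediate to account for? The path runs in one stage.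

That leaves the sequence of the two carbon-sulfur bonds, which needs a measure taken along the path for each bond separately. C3-S1 reaches half of its change at 41% of the stretch of the path in which the bonds change, and C2-S1 reaches half of its change at 51% of that stretch.

Past the top, what remains of the two bonds to sulfur? At 98% of the stretch of the path in which the bonds change the electronic energy at B3LYP-D3(BJ)/def2-SVP in the gas phase is 8.7 kcal/mol above the minimum at the reactant end of the path, with C3-S1 at 3.00 Å (bond order 0.03), C2-S1 at 2.65 Å (0.10). Still, at 98% of that stretch the path is not yet at its end: the energy there lies 6.9 kcal/mol above the minimum at the product end of the path. The calculation finds a reaction energy of 1.8 kcal/mol in electronic energy between the minima at the two ends of the path at B3LYP-D3(BJ)/def2-SVP in the gas phase. This step's reaction energy is better taken from ωB97M-V/def2-TZVP, which on the same geometries gives +15.8 kcal/mol.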